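The bonds to account for in `C[C:5](=[CH2:4])[CH2:6][O:7][S@:9](C)=O>>C[C:5]([CH2:4][S@@:9](C)(=O)=[O:7])=[CH2:6]` are C4-S9 and C6-O7. As drawn, from left to right, this step is a [2,3] rearrangement of an allyl sulfinate to an allyl sulfone. The reactant is built on a three-carbon chain: C4 is a methylene end, drawn double to C5, C5 carries a methyl group, and C6 is a methylene group single-bonded to C5 and bearing O7. O7 links that chain to S9, which carries a methyl group and a second oxygen drawn double. On the product side, S9 is a sulfone sulfur with its methyl group, two doubly bound oxygens and the carbon C4 as its four partners. C4-S9 is the new bond, and C6-O7 is lost. C5-C6 rises to a double bond, C4-C5 drops to a single bond, and O7-S9 rises to a double bond. C6 is the methylene end in the product, and C4 is a methylene group between C5 and S9. Both levels are run on one set of geometries, from B3LYP-D3(BJ)/def2-SVP; each reaction energy is taken between the reactant and the product, each at its lowest located minimum; electronic energies in the gas phase are used throughout. This step's reaction energy reads -10.2 kcal/mol at M06-2X/def2-TZVP and -12.1 kcal/mol at ωB97M-V/def2-TZVP; that is a shift of -1.9 kcal/mol. In this class, with 97 steps counted, the shift has its median at -2.1 kcal/mol; -2.4 kcal/mol to -1.8 kcal/mol holds eight of ten; among those counted, this step lies inside that span. For a further step of this class, its reaction energy at M06-2X/def2-TZVP less 2.1 kcal/mol stands for the one at ωB97M-V/def2-TZVP, give or take 0.3 kcal/mol, as far as that span reaches from the median; such a margin covers the move from one level to the other and says nothing of the error left at the second. On this step: -10.2 kcal/mol less 2.1 kcal/mol gives -12.3 kcal/mol; the calculation at ωB97M-V/def2-TZVP has -12.1 kcal/mol, a gap of 0.2 kcal/mol, inside the margin.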